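A: Take `c1(ccc([c:5]c1N(C[CH:4]=[CH2:8])C(Nc1cccc(CNc2c3c(cccc3)ncn2)c1)=O)[N+](=O)[O-])C>>c1(ncnc2c1cccc2)NCc1cccc(NC(N2c3c(C)ccc([N+](=O)[O-])[c:5]3[CH2:8][CH:4]C2)=O)c1`. On the aryl ring, C5 carries the radical centre and no hydrogen. One ring neighbour of C5 bears the nitro group, and the other bears the nitrogen. That nitrogen carries a carbonyl group and a methylene, and the methylene is bonded to C4, which is doubly bonded to the terminal C8.

B: Which bonds change between the two sides?

A: C8-C5 forms, and C8-C4 becomes single. In the product the radical centre sits on C4. The change drawn is an attack of an aryl radical on an allyl group that closes a six-membered ring.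

B: How close does C8 come to C5 at the saddle point, and how long is C8-C4 there?

A: The computation gives C8-C5 of length 2.38 Å at the transition state and C8-C4 at 1.34 Å in the transition state.

B: What are the lengths on either side of it?

A: One side has a C8-C4 distance of 1.32 Å at the reactant end of the path. The other side has C8-C4 measuring 1.49 Å in the path's last minimum and C8-C5 at 1.51 Å in the path's last minimum.

B: What is the barrier?

A: For the energies, barriers count from the reactant-side minimum, in gas-phase electronic energy. Energies and geometries were taken from OrbMol v2 (a neural network potential). This step has a 1.4 kcal/mol barrier. The path started from one initial conformer.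

B: And where does the step finish?

A: It comes out with a reaction energy that comes to -39.5 kcal/mol from start to end of the path. The potential stands in for ωB97M-V in def2-TZVPD.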